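In `F/[C:1](=[CH:10]/[CH:6]=[CH:7]\[CH:5]=[CH2:11])[CH2:4]c1ccccc1>>F[C:1](/[CH:10]=[CH:6]\[CH:7]=[CH:5]/[CH3:11])=[CH:4]\c1ccccc1`, a phenyl group sits on C4, the carbon that gives up H4, and a fluorine atom sits on the neighbouring C1. The step drawn here, read from left to right, is a [1,7]-sigmatropic hydrogen shift. In the reactant, C4 is a saturated carbon carrying the phenyl group, H4 and a second hydrogen, and a single bond joins it to C1. C1 carries the fluorine and no hydrogen. From C1 an unbranched chain runs through C10, C6, C7 and C5 to C11, a methylene end with two hydrogens, and each of the four carbons between C1 and C11 bears one hydrogen. Three double bonds alternate with single bonds along this chain: C1-C10, C6-C7 and C5-C11. The saturated C4 separates the phenyl ring from them. C4 and C11 are the two ends of a stretch of seven carbons, and H4 passes from one end to the other. The H4-C4 bond breaks and the H4-C11 bond forms. Six carbon-carbon bonds change their order in the same step. C1-C10, C6-C7 and C5-C11 each drop to a single bond, while C4-C1, C10-C6 and C7-C5 each rise to a double bond. The fluorine stays on C1 and the phenyl ring stays on C4. The product has a methyl group at C11, which now bears the former H4, and C4 now bears the phenyl group and one hydrogen, so the phenyl ring is joined directly to the new run of three double bonds. On geometries from B3LYP-D3(BJ)/def2-SVP throughout: electronic energies in the gas phase, with barriers from the reactant at its lowest located minimum. This step's barrier is 20.2 kcal/mol at B3LYP-D3(BJ)/def2-SVP and 27.4 kcal/mol at ωB97M-V/def2-TZVP: it moves by +7.2 kcal/mol. The 151 steps of its class computed alike show +6.5 kcal/mol in the median for that change, eight of ten between +5.7 kcal/mol and +7.3 kcal/mol: this step lies inside that span. For a next step of this class computed alike: add the class's median to the barrier at B3LYP-D3(BJ)/def2-SVP and allow for 0.8 kcal/mol: so near the sum came to the barrier at ωB97M-V/def2-TZVP in eight of ten or more of these steps. Held against this step: the sum, 26.7 kcal/mol, lies 0.7 kcal/mol from the barrier at ωB97M-V/def2-TZVP, 27.4 kcal/mol: inside the allowance.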